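Which groups sit on or next to the reacting atoms of `C[C:6]1(C)[C:8](=O)[O:4][C@@H:1]1c1ccccc1Cl>>C[C:6](C)=[CH:1]c1ccccc1Cl.O=[C:8]=[O:4]`? The reactant is a four-membered ring of C1, O4, C8 and C6. C1 carries one hydrogen and a benzene ring, and that benzene ring has a chlorine on the carbon next to the point of attachment. C1 is also the one stereocentre of the reactant. C6, its neighbour in the ring, carries two methyl groups and no hydrogen. C8 is a carbonyl carbon, with an oxygen outside the ring doubly bonded to it, and O4 is the ring oxygen that joins C8 to C1.

As drawn, from left to right, this step is a loss of carbon dioxide from a beta-lactone ([2+2] cycloreversion to an alkene).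

Which bonds change? All four bonds of the ring have a part. Two of them break, and they stand on opposite sides of the ring: C6-C8 breaks, and C1-O4 breaks. The other two stay in place as links. C6-C1 rises to a double bond, and O4-C8 rises to a double bond.

What comes out of the ring? One molecule gives two, and the four-membered ring is gone. In `C[C:6](C)=[CH:1]c1ccccc1Cl` the new feature is the double bond C6-C1: C6 holds its two methyl groups, C1 holds its hydrogen and the chlorinated benzene ring, and the stereocentre is gone. In `O=[C:8]=[O:4]` C8 has double bonds to both of its oxygens, O4 and the former carbonyl oxygen.

Geometries from B3LYP-D3(BJ)/def2-SVP; on them electronic energies in the gas phase, barriers from the reactant at its lowest located minimum. From M06-2X/def2-TZVP to ωB97M-V/def2-TZVP this step's barrier goes from 47.4 kcal/mol to 46.6 kcal/mol: by -0.8 kcal/mol. Eight of ten of the 166 steps of its class computed alike show a move between -1.2 kcal/mol and 0.0 kcal/mol, with a median of -0.6 kcal/mol: this step lies inside that span. A next step of this class computed alike: its barrier at M06-2X/def2-TZVP plus the class's median, give or take 0.6 kcal/mol, is what to expect at ωB97M-V/def2-TZVP: it held in eight of ten or more of these steps. Held against this step: the sum, 46.8 kcal/mol, lies 0.2 kcal/mol from the barrier at ωB97M-V/def2-TZVP, 46.6 kcal/mol: inside the allowance.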